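Here is your step, and start with the groups on its reacting atoms: `CO[CH2:3][CH2:9][Se@@:7](C)=[O:4]>>CO[CH:3]=[CH2:9].C[Se:7][OH:4]`. As drawn, from left to right, this step is a selenoxide syn elimination. What do you see on the left? There is one molecule, `CO[CH2:3][CH2:9][Se@@:7](C)=[O:4]`, built on a two-carbon chain. C3 carries a methoxy group, H3 and a second hydrogen, and C9 is a methylene joined to C3 and Se7. Se7 carries a methyl group and O4, and it is drawn as a stereocentre. And on the right? There are two molecules: `[CH2:9]=[CH:3]OC`, which is methyl vinyl ether, and `C[Se:7][OH:4]`, which is methaneselenenic acid, with the methyl group on Se7 and the former H3 on O4. Which bond is new? H3-O4 forms. Which bonds are gone? H3-C3 breaks, and C9-Se7 breaks. C3-C9 rises to a double bond, with the methoxy group on C3 and a methylene end at C9. The selenium-oxygen bond is drawn double on the left and single on the right. The geometries come from B3LYP-D3(BJ)/def2-SVP and stay the same at both levels; reaction energies are differences between the separate, relaxed molecules of the two sides; electronic energies in the gas phase are used throughout. This step's reaction energy is -2.5 kcal/mol at M06-2X/def2-TZVP and -1.8 kcal/mol at ωB97M-V/def2-TZVP: the reaction energy shifts by +0.7 kcal/mol. Among the 99 steps counted for this class, the shift has its median at +1.0 kcal/mol; +0.6 kcal/mol to +1.4 kcal/mol holds eight of ten; among those counted, this step lies inside that span. For a further step of this class, add 1.0 kcal/mol to its reaction energy at M06-2X/def2-TZVP to estimate the one at ωB97M-V/def2-TZVP, with a margin of 0.4 kcal/mol (how far the span above reaches from its median); the margin tells how well the one level can stand in for the other in this class, not how accurate either is. For this step the rule yields -2.5 kcal/mol plus 1.0 kcal/mol, that is -1.5 kcal/mol; the calculation at ωB97M-V/def2-TZVP has -1.8 kcal/mol; the difference, 0.3 kcal/mol, is inside the margin.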